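Which groups sit at the reacting atoms? In the reaction as drawn, `C/[N:6]=[N+:8](\C)[N-:1]C(=O)C(F)(F)F.C/[CH:4]=[CH:2]\C>>C[N:6]1[N:8](C)[N:1](C(=O)C(F)(F)F)[C@@H:2](C)[C@H:4]1C`, a methyl group stands on each of N6, N8, C4 and C2, and N1 carries a trifluoroacetyl group. As drawn, from left to right, this step is a 1,3-dipolar cycloaddition of an azimine to an alkene.

What are the two molecules on the left? The azimine is a chain of three nitrogens in the order N6, N8, N1, with its double bond between N6 and N8. N8 bears the formal positive charge and N1 the formal negative charge. The carbonyl carbon on N1 carries the oxygen and a trifluoromethyl group. In the alkene, C4 and C2 share the double bond, each has one hydrogen beside its methyl group, and the two methyl groups are drawn cis.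

What stands on the right? There is one molecule, a saturated ring of five atoms, three of them nitrogen and two carbon, and it bears no formal charge. Within this ring, N6 is bonded to N8 and C4, N8 to N6 and N1, and N1 to N8 and C2. Both ring carbons, C2 and C4, are drawn with a defined configuration.

Which bonds are new, and which are gone? Two bonds are new: N6-C4 forms, and N1-C2 forms. Gone from the left side are the two double bonds: N6-N8 drops to a single bond, and C4-C2 drops to a single bond.

Reaction energies are differences between the separate, relaxed molecules of the two sides; both levels are run on one set of geometries, from B3LYP-D3(BJ)/def2-SVP; electronic energies in the gas phase are used throughout. From B3LYP-D3(BJ)/def2-SVP to ωB97M-V/def2-TZVP this step's reaction energy goes from -43.4 kcal/mol to -43.9 kcal/mol: a shift of -0.5 kcal/mol. For this class (232 counted steps), the same change of level shifts the reaction energy by -1.5 kcal/mol in the median, by -2.9 kcal/mol to -0.2 kcal/mol in eight of ten; this step is among those counted and lies inside that span. For a further step of this class, take 1.5 kcal/mol off its reaction energy at B3LYP-D3(BJ)/def2-SVP to estimate the one at ωB97M-V/def2-TZVP, usually to within 1.4 kcal/mol, that span's farthest reach from its median; that margin is on the change of level alone. For this step the rule yields -43.4 kcal/mol less 1.5 kcal/mol, that is -44.9 kcal/mol; the calculation at ωB97M-V/def2-TZVP has -43.9 kcal/mol; 1.0 kcal/mol apart, inside the margin.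

How often such an estimate holds was counted on some computed cases of the class; for further cases it may hold less often.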